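In the five-membered ring of `C1C[N+:8]([O-:9])=[CH:1]C1`, O9 sits on N8 and C1 is the ring carbon next to N8, carrying one hydrogen and a ring methylene group. N8 bears a formal positive charge and O9 a formal negative charge. In `CC/[CH:6]=[N:4]/C`, C6 carries an ethyl group and one hydrogen, and N4 carries a methyl group. C1-N8 is drawn double, and so is C6-N4. The whole step is `C1C[N+:8]([O-:9])=[CH:1]C1.CC/[CH:6]=[N:4]/C>>CC[C@H:6]1[C@H:1]2CCC[N:8]2[O:9][N:4]1C`. Two bonds form, C1-C6 and O9-N4. C1-N8 drops to a single bond, and C6-N4 drops to a single bond. The step drawn here, read from left to right, is a 1,3-dipolar cycloaddition of a nitrone to an imine. This way round is one of two ways in which these two partners could add; calculation alone does not settle which way such partners take in an experiment.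

How high is the barrier to this step at the level of the optimisation? What do other levels give for the same saddle point, and how far do their values lie from the first one? The saddle point, of endo shape, and the minima on both sides were optimised at B3LYP-D3(BJ)/def2-SVP, and every other level here is a single point on those geometries. Here the level is B3LYP-D3(BJ)/def2-SVP in the gas phase, energies are told in electronic energy and a barrier is measured from the separated molecules, save where something else is named.

The geometry's own level places the saddle point at a 19.5 kcal/mol barrier at B3LYP-D3(BJ)/def2-SVP in the gas phase, in electronic energy, above the separated molecules. The first single point comes to a 19.3 kcal/mol barrier at B3LYP-D3(BJ)/6-31G(d)//B3LYP-D3(BJ)/def2-SVP in the gas phase, in electronic energy, above the separated molecules. The next pair of levels shares one functional, and the first of them returns a 25.2 kcal/mol barrier at M06-2X/6-311+G(d,p)//B3LYP-D3(BJ)/def2-SVP in the gas phase, in electronic energy, above the separated molecules. The second of that pair returns a 27.7 kcal/mol barrier at M06-2X/def2-TZVP//B3LYP-D3(BJ)/def2-SVP in the gas phase, in electronic energy, above the separated molecules. The last single point yields a 22.7 kcal/mol barrier at PBE0-D3(BJ)/def2-TZVP//B3LYP-D3(BJ)/def2-SVP in the gas phase, in electronic energy, above the separated molecules.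

Now the reaction energies, level by level in the same order. The geometry's own level assigns the step a 5.7 kcal/mol reaction energy at B3LYP-D3(BJ)/def2-SVP in the gas phase, in electronic energy, between the separate, relaxed molecules of the two sides. The first single point assigns it a 4.0 kcal/mol reaction energy at B3LYP-D3(BJ)/6-31G(d)//B3LYP-D3(BJ)/def2-SVP in the gas phase, in electronic energy, between the separate, relaxed molecules of the two sides. The pair sharing one functional opens with a 1.4 kcal/mol reaction energy at M06-2X/6-311+G(d,p)//B3LYP-D3(BJ)/def2-SVP in the gas phase, in electronic energy, between the separate, relaxed molecules of the two sides. Its second member has a 3.5 kcal/mol reaction energy at M06-2X/def2-TZVP//B3LYP-D3(BJ)/def2-SVP in the gas phase, in electronic energy, between the separate, relaxed molecules of the two sides. The last single point has a 4.2 kcal/mol reaction energy at PBE0-D3(BJ)/def2-TZVP//B3LYP-D3(BJ)/def2-SVP in the gas phase, in electronic energy, between the separate, relaxed molecules of the two sides.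

What separates each single-point barrier from the one at the geometry's own level? For the first single point, going from B3LYP-D3(BJ)/def2-SVP to B3LYP-D3(BJ)/6-31G(d)//B3LYP-D3(BJ)/def2-SVP, in electronic energy in the gas phase, moves the barrier, counted from the separated molecules, by 0.2 kcal/mol: the two values count as about the same. Within the pair sharing one functional, going from B3LYP-D3(BJ)/def2-SVP to M06-2X/6-311+G(d,p)//B3LYP-D3(BJ)/def2-SVP, in electronic energy in the gas phase, raises the barrier, counted from the separated molecules, by 5.7 kcal/mol. For the second member of that pair, going from B3LYP-D3(BJ)/def2-SVP to M06-2X/def2-TZVP//B3LYP-D3(BJ)/def2-SVP, in electronic energy in the gas phase, raises the barrier, counted from the separated molecules, by 8.2 kcal/mol. And for the last single point, going from B3LYP-D3(BJ)/def2-SVP to PBE0-D3(BJ)/def2-TZVP//B3LYP-D3(BJ)/def2-SVP, in electronic energy in the gas phase, raises the barrier, counted from the separated molecules, by 3.2 kcal/mol.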